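Look first at what stays the same on both sides of this step: the ligand on gold, and the dimethoxyisoquinolone tied by its methylene link to the arene. Here is the step: `[Au+:3]<-1(<-[P:1](C)(C(C)(C)C)C(C)(C)C)<-[C:4](#[C:2]1c1c([NH2:5])cc(cc1)Cn1c(=O)c2cc(OC)c(cc2cc1)OC)C>>[Au:3]([C:2]1=[C:4](C)[NH2+:5]c2c1ccc(Cn1ccc3c(c1=O)cc(OC)c(c3)OC)c2)<-[P:1](C(C)(C)C)(C(C)(C)C)C`. What sits on the metal? In the starting complex Au3 bears di-tert-butylmethylphosphine. Beside that ligand, Au3 holds the alkyne side-on through C2 and C4; C4 carries a methyl group, and C2 is bonded to the arene, whose neighbouring ring carbon carries the amino group N5. What goes on here? What happens here is the attack of an ortho heteroatom on an aryl alkyne bound to gold. As the drawing has it, C4-N5 forms, and Au3-C4 breaks. In the final form you find a new ring fused to the arene, with gold on C2 and its hydrogens still on N5. The origin of energies and geometries is the neural network potential OrbMol v2. The system bears a single positive charge overall, and the counterion was left out.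

The forecaster was given the structures, the type of step, the method and a remark on the start, and no number. The forecaster took the phosphine for a strong donor that held the cationic gold firmly and left it somewhat less electrophilic than a phosphite-bound centre, with its bulk kept away from the reacting side. Ring closure called for gold to slide from C4 onto C2 as N5 attacked C4, and the methyl on C4 was judged to stabilise the developing positive charge at the price of slight crowding. The forecaster judged geometry the main cost: the rigid arene held N5 at an awkward angle to the alkyne in an endo closure, and the ring partly tied up the aniline lone pair. From that it expected a middling barrier. The new carbon-nitrogen sigma bond, the strong vinyl-gold bond and the indole-like ring all counted for the product, yet without a base the charge stayed on a protonated nitrogen that had lost its conjugation, and the forecaster settled on a mildly downhill step. With such a mild driving force, it reasoned that the saddle point lay mid-to-early.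

Turn now to the calculation. OrbMol v2 approximates ωB97M-V/def2-TZVPD, and a small network taught at this level on similar steps corrected the electronic energies. The electronic energies hold no zero-point energy. How tall is the barrier? Gas-phase electronic energy is meant, measured from the first minimum, if nothing else is said. The path takes a climb of 15.7 kcal/mol in electronic energy to the saddle point. The path started from a single initial conformer. The forecast of 14.0 kcal/mol for the barrier in electronic energy ended up 1.7 kcal/mol too low. And in free energy? The step costs 15.5 kcal/mol as the free energy of activation at 298 K and one atmosphere (Grimme's treatment of low modes). Thermal terms come from the uncorrected potential. The path also holds a barrier that comes to 22.1 kcal/mol in electronic energy for the way back. Where does the step end? Counted from the start, the final form is 6.4 kcal/mol lower in electronic energy. On the end minus the start in electronic energy the forecaster offered -6.0 kcal/mol, which is 0.4 kcal/mol too high. In free energy at 298 K the end lies at -2.0 kcal/mol against the start.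

Now follow the atoms, and hold each forecast distance against the path. What does the forming bond do? C4-N5 passes from 2.33 Å at the top of the barrier to 1.52 Å in the final form. The guess for C4-N5 in the transition state, 2.00 Å, proved 0.33 Å too short. And the bond that gives way? At the top of the barrier Au3-C4 measures 2.72 Å; it is 2.30 Å in the starting form and 3.06 Å in the final form. The forecast of 2.70 Å for Au3-C4 at the saddle ended up 0.02 Å too short. What of gold on the other alkyne carbon? Au3-C2 goes from 2.30 Å in the starting form to 2.11 Å at the top of the barrier and to 2.07 Å in the final form. The angle Au3-C2-C4 runs from 74° through 105° at the top of the barrier to 127°. What happens to the alkyne itself? In the starting form C2-C4 is 1.23 Å, at the top of the barrier 1.26 Å, in the final form 1.34 Å. And the ligand on the metal? In the starting form Au3-P1 is 2.30 Å, at the top of the barrier 2.31 Å, in the final form 2.32 Å. The earlier and later steps of the cycle were not computed.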